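Which bonds change in `C[O:4][CH2:8][C@H:6](C)[O:1]O>>C[O:4][C@H:6](C)[CH2:8][O:1]O`, and how far does the barrier of this step depend on the calculation behind it?

C6-O4 and C8-O1 form; C6-O1 and C8-O4 break. Two carbon-oxygen bonds form and two carbon-oxygen bonds break: this step and the other members of its class, steps that start from one molecule, taken from two public data sets and computed anew, share this pattern of bonds. In the steps of one class the same bonds change and the same ones share an atom; the members have at most 9 non-hydrogen atoms.

Start with the reactant, an open chain of three carbons: a methyl carbon, then C6, then C8. It is an ether and a hydroperoxide in one molecule, with no ring and no formal charge, and its two oxygen groups stand on neighbouring carbons. C8 is a methylene carbon, so it bears two hydrogens, and it is bonded to C6 and to the ether oxygen O4. Beyond C8, O4 has one partner, a methyl group, which makes it the oxygen of a methoxy group. C6 is a stereocentre with four different neighbours: a hydrogen, a methyl group, C8 and O1. O1 belongs to the hydroperoxide group; its partner beyond C6 is a further oxygen, which bears a hydrogen. At the saddle point, C6, C8, O1 and O4 form a ring of four atoms. What is new in the product is the pair of bonds C6-O4 and C8-O1: C6 now bears the methoxy group, and C8 bears the hydroperoxide group.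

Gas phase, electronic energies, barriers from the minimum at the reactant end of the path; the geometries come from B3LYP-D3(BJ)/def2-SVP. Between B3LYP-D3(BJ)/def2-SVP and ωB97M-V/def2-TZVP this step's barrier moves by +3.2 kcal/mol: from 80.2 kcal/mol to 83.4 kcal/mol. For that change the class's median is +3.4 kcal/mol over 127 steps computed alike; eight of ten lie between +0.9 kcal/mol and +5.3 kcal/mol; this step lies inside that span. Take the barrier at B3LYP-D3(BJ)/def2-SVP of a next step computed alike and add the median of its class; the barrier at ωB97M-V/def2-TZVP should lie within 2.5 kcal/mol of that: in the class itself that held for eight of ten or more of the steps. For this step the sum of 80.2 kcal/mol and the median is 83.6 kcal/mol; the barrier at ωB97M-V/def2-TZVP is 83.4 kcal/mol, 0.2 kcal/mol away, within the allowance; without the median the distance is 3.2 kcal/mol. This step is one of the 127 steps counted.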